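`[CH:5]#[N+:4][NH-:7].Brc1ccc([C:8]#[CH:3])cc1>>Brc1ccc(-[c:8]2[nH:7][n:4][cH:5][cH:3]2)cc1`

`[CH:5]#[N+:4][NH-:7].Fc1c(F)c(F)c([C:8]#[CH:3])c(F)c1F>>Fc1c(F)c(F)c(-[c:8]2[nH:7][n:4][cH:5][cH:3]2)c(F)c1F`

As drawn, from left to right, either reaction is a 1,3-dipolar cycloaddition of a nitrile imine to an alkyne.

Same in both the 4-bromophenyl member and the pentafluorophenyl member: one partner is the nitrile imine `[CH:5]#[N+:4][NH-:7]`, a three-atom chain C5-N4-N7. C5 carries a hydrogen and is triple-bonded to N4, N4 has the formal plus charge, and N7 has the formal minus charge and a hydrogen. Also the same: the other partner is a terminal alkyne, C3 triple-bonded to C8, with a hydrogen on C3.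

Bond changes, for both reactions: two bonds form, C5-C3 and N7-C8. No bond breaks as drawn. C5-N4 and C3-C8 are triple bonds in the reactants and double bonds in a drawing of the product ring with alternating bonds.

One group is changed, the group on C8. In the 4-bromophenyl member the alkyne is `[CH:3]#[C:8]c1ccc(Br)cc1`, with a phenyl ring that has bromine para to C8. In the pentafluorophenyl member it is `[CH:3]#[C:8]c1c(F)c(F)c(F)c(F)c1F`, with fluorine on all five free ring positions. In both, the aryl ring is attached directly to C8, an atom that takes on a new bond, N7-C8.

Products: the five-membered ring N7, N4, C5, C3, C8, a pyrazole. N7, C5 and C3 each keep their hydrogen, and the aryl group stays on C8, next to N7. The 4-bromophenyl member gives `Brc1ccc(-c2ccn[nH]2)cc1`; the pentafluorophenyl member gives `Fc1c(F)c(F)c(-c2ccn[nH]2)c(F)c1F`.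

Two barriers that lie 1.0 kcal/mol or less apart count as too close to call; the numbers compared are electronic energies at B3LYP-D3(BJ)/def2-SVP; a barrier means, for both members, the height above the separated molecules; one set of geometries, from the gas phase, serves both media. In the gas phase, the 4-bromophenyl member has a barrier of 5.3 kcal/mol and the pentafluorophenyl member one of 3.7 kcal/mol; between the two lies a gap of 1.6 kcal/mol, the pentafluorophenyl member being the lower. In a conductor-like polarizable continuum model of acetonitrile the calculation gives 7.7 kcal/mol for the 4-bromophenyl member and 5.9 kcal/mol for the pentafluorophenyl member: the pentafluorophenyl member has the lower barrier, by 1.8 kcal/mol. From the gas phase to the conductor-like model of acetonitrile the 4-bromophenyl member's barrier moves by +2.4 kcal/mol and the pentafluorophenyl member's by +2.2 kcal/mol; taken as the pentafluorophenyl member's barrier less the 4-bromophenyl member's, the gap is -1.6 kcal/mol in the gas phase and -1.8 kcal/mol in the conductor-like model of acetonitrile, a move of 0.2 kcal/mol. Among 83 counted pairs that 97 reactions of the class form, a gap moves by 0.3 kcal/mol in the median where a barrier moves by 2.0 kcal/mol (sizes alone), and by 0.8 kcal/mol or less in eight pairs of ten; 36 of the pairs have a gap that is called in the gas phase: in the conductor-like model of acetonitrile the order is kept in 30 of these, turned round in none and too close to call in 6; this pair is among those counted. Turning to a further pair of the class, take the gap in the gas phase as the estimate of the gap in the conductor-like model of acetonitrile, usually to within 0.8 kcal/mol; a barrier by itself moves by 2.0 kcal/mol in the median, at least twice as far as a gap (0.3 kcal/mol); how true the continuum model is lies outside these numbers. Here the gap moves by 0.2 kcal/mol, which is within the allowance of 0.8 kcal/mol; the pair's order holds: the pentafluorophenyl member has the lower barrier in the gas phase and in the conductor-like model of acetonitrile.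

How often such an estimate holds was counted on some computed cases of the class; for further cases it may hold less often.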